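`FC(F)(F)c1ccc(/[CH:8]=[S+:2]/[O-:6])cc1.FC(F)(F)[C:4]#[CH:5]`

An aryl ring sits on C8 and a trifluoromethyl group sits on C4 in `FC(F)(F)c1ccc(/[CH:8]=[S+:2]/[O-:6])cc1.FC(F)(F)[C:4]#[CH:5]>>FC(F)(F)c1ccc([C@@H:8]2[S:2][O:6][C:4](C(F)(F)F)=[CH:5]2)cc1`. As drawn, from left to right, this step is a 1,3-dipolar cycloaddition of a sulfine (a thiocarbonyl oxide) to an alkyne. This sulfine has two forms, and this step starts from the one with the larger group on carbon across from the oxygen; its barrier and reaction energy count from that form alone.

What does each molecule bring? The sulfine offers a chain of three atoms: C8, S2 and O6. C8 is double-bonded to S2 and carries one hydrogen and a phenyl ring, and that ring bears a trifluoromethyl group para to C8. S2 has a formal positive charge and O6 a formal negative charge. The alkyne has a triple bond between C4 and C5, and C5 is its terminal carbon, with one hydrogen.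

Which atoms join? Two bonds form, C8-C5 and O6-C4. The carbon of the sulfine joins the alkyne carbon that bears hydrogen, and its oxygen joins the alkyne carbon that bears the trifluoromethyl group.

What becomes of the multiple bonds? C8-S2 drops to a single bond. C5-C4, a triple bond in the alkyne, stands as a double bond in the product. The formal charges on S2 and O6 are absent from the product.

What does the product look like? It holds a ring of five atoms, in the sequence C8, S2, O6, C4, C5. C8 there carries four different partners, namely hydrogen, the aryl ring, S2 and C5, and it is drawn with one configuration.

Every barrier is taken from the separated molecules; one level serves throughout, B3LYP-D3(BJ)/def2-SVP, and the energies are electronic; the geometries are those optimised in the gas phase, and a solvent model enters by single-point energies on them. For this step a barrier of 8.6 kcal/mol in the gas phase stands beside one of 9.5 kcal/mol in a conductor-like polarizable continuum model of toluene; that makes a shift of +0.9 kcal/mol. Across the 695 steps counted in this class, the median of the shifts is +1.7 kcal/mol, and +0.9 kcal/mol to +2.3 kcal/mol is the span of eight in ten; this step is one of the counted; it lies at the lower edge of that span. Where a further step of this class comes in, the estimate of the barrier in the conductor-like model of toluene is the value in the gas phase plus 1.7 kcal/mol, the margin being 0.8 kcal/mol (so far does the span reach from its median); the margin is as wide as the shift scatters in the class and says nothing of a model's accuracy. With this step's own numbers the rule reads 8.6 kcal/mol plus 1.7 kcal/mol, or 10.3 kcal/mol; in the conductor-like model of toluene the calculation finds 9.5 kcal/mol, so that 0.8 kcal/mol lies between the two, inside the margin; had nothing been added, 0.9 kcal/mol would lie between the two. Oxidised sulfur needs a larger basis than def2-SVP. This step's gas-phase barrier is better taken from ωB97M-V/def2-TZVP, which on the same geometries gives 17.4 kcal/mol.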